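Which bonds have to be made and which change their order in `C[N:3]=[N+:6]=[N-:1].CC[C:4]#[C:9]C(=O)OC>>CC[c:4]1[n:3](C)[n:6][n:1][c:9]1C(=O)OC`, and what is the barrier of this step?

The step drawn here, read from left to right, is a 1,3-dipolar cycloaddition of an azide to an alkyne.

N3-C4 and N1-C9 have to be made: two new bonds, each joining one end of the azide chain to one carbon of the alkyne. No bond has to break outright. N3-N6, N6-N1 and C4-C9 remain in place as links between their atoms and change their order.

The azide, `C[N:3]=[N+:6]=[N-:1]`, is methyl azide, a chain of three nitrogen atoms. N3 bears the methyl group and is drawn with a double bond to N6. N6 is the central atom, with a formal positive charge and a second double bond, to N1. N1 is the terminal nitrogen, with a formal negative charge and no substituent. The alkyne, `CC[C:4]#[C:9]C(=O)OC`, has the triple bond C4-C9 and no hydrogen on either of these two carbons. C4 bears an ethyl group, attached through its methylene end. C9 bears a methyl ester group, attached through the carbonyl carbon. The pairing as drawn links N3, with its methyl group, to the ethyl-bearing C4, and N1 to the ester-bearing C9.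

New in the product, `CC[c:4]1[c:9](C(=O)OC)[n:1][n:6][n:3]1C`, is a ring of five atoms, three nitrogen atoms in a row and two carbon atoms, closed by N3-C4 and N1-C9. The methyl group on N3 and the ethyl group on C4 now stand on neighbouring ring atoms, C9 bears the ester group, and the formal charges of the azide are gone.

Both barriers are electronic energies in the gas phase, counted from the separated molecules, on geometries from B3LYP-D3(BJ)/def2-SVP.

This step's barrier is 20.4 kcal/mol at M06-2X/def2-TZVP and 17.8 kcal/mol at ωB97M-V/def2-TZVP: it moves by -2.6 kcal/mol.

Among the 131 steps of its class computed alike the median move is -2.7 kcal/mol; between -3.2 kcal/mol and -2.3 kcal/mol lie eight of ten: this step lies inside that span.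

In eight of ten or more of these steps the class's median, added to the barrier at M06-2X/def2-TZVP, gave the barrier at ωB97M-V/def2-TZVP to within 0.5 kcal/mol: on a next step of the class computed alike allow for that much.

On this step itself 20.4 kcal/mol with the median added gives 17.7 kcal/mol, 0.1 kcal/mol from the 17.8 kcal/mol at ωB97M-V/def2-TZVP: within that allowance; without the median added the miss is 2.6 kcal/mol; this step is itself among the 131 steps counted.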